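Look at the step as drawn: `Clc1ccc([C:9]#[N+:6][S-:3])cc1.c1coc([CH:5]=[CH2:4])n1>>Clc1ccc([C:9]2=[N:6][S:3][C@@H:5](c3ncco3)[CH2:4]2)cc1`. What sits on the reacting atoms? C9 carries the chlorophenyl ring and is bonded to N6, which bears the formal positive charge. S3, also bonded to N6, bears the formal negative charge. On the other molecule, C5 carries the oxazole ring, and C4 is the methylene end of the vinyl group. Which bonds have to form? Two of them: C9-C4 and S3-C5. C4-C5 drops to a single bond, and C9-N6 is drawn triple on the left and double on the right. The product holds a new five-membered ring. The step drawn here, read from left to right, is a 1,3-dipolar cycloaddition of a nitrile sulfide to an alkene.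

How high should the climb be? The forecaster reasoned that nitrile sulfides were high-energy, weakly bound dipoles. It argued that such a dipole would add easily to a conjugated alkene. The barrier should be typical of an activated dipole in the gas phase. And where should the step end? The forecaster reasoned that two strong sigma bonds would replace the alkene pi bond and the weak dipole pi system. The new ring would keep a carbon-nitrogen double bond in conjugation with the aryl group, and the forecaster concluded that the step should run downhill.

Now you can turn to the calculation. Energies are given in electronic energy at ωB97M-V/def2-TZVP//B3LYP-D3(BJ)/def2-SVP in the gas phase, unless something else is named, and a barrier is counted from the separated molecules. For this saddle point, the calculation gives a 6.8 kcal/mol barrier in electronic energy above the separated molecules at ωB97M-V/def2-TZVP//B3LYP-D3(BJ)/def2-SVP in the gas phase. The blind forecast of 11.0 kcal/mol for the barrier in electronic energy above the separated molecules at ωB97M-V/def2-TZVP//B3LYP-D3(BJ)/def2-SVP in the gas phase came out 4.2 kcal/mol too high.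

Is that the one number for this saddle point? Keep the structure and change the kind of energy. With zero-point energy you have a 7.6 kcal/mol barrier in electronic energy with zero-point energy above the separated molecules at ωB97M-V/def2-TZVP//B3LYP-D3(BJ)/def2-SVP in the gas phase. Enthalpy brings a 7.4 kcal/mol barrier in enthalpy above the separated molecules at ωB97M-V/def2-TZVP//B3LYP-D3(BJ)/def2-SVP in the gas phase. Going from electronic energy to enthalpy at B3LYP-D3(BJ)/def2-SVP in the gas phase moves the barrier, counted from the separated molecules, by 0.5 kcal/mol, which counts as about the same.

What is a free energy of activation? It is the quantity that enters a rate: what it costs to reach the saddle point once the motions of the molecules at a given temperature are counted in. In the harmonic treatment you get a 19.4 kcal/mol barrier in free energy (harmonic, 1 atm) above the separated molecules at ωB97M-V/def2-TZVP//B3LYP-D3(BJ)/def2-SVP in the gas phase. Going from electronic energy to free energy (harmonic, 1 atm) at B3LYP-D3(BJ)/def2-SVP in the gas phase raises the barrier, counted from the separated molecules, by 12.6 kcal/mol. Treat the low modes after Grimme and you have a 20.8 kcal/mol barrier in free energy (low modes after Grimme, 1 atm) above the separated molecules at ωB97M-V/def2-TZVP//B3LYP-D3(BJ)/def2-SVP in the gas phase. And the standard state? The harmonic treatment now gives a 17.5 kcal/mol barrier in free energy (harmonic, 1 M) above the separated molecules at ωB97M-V/def2-TZVP//B3LYP-D3(BJ)/def2-SVP in the gas phase. With the low modes after Grimme, you arrive at an 18.9 kcal/mol barrier in free energy (low modes after Grimme, 1 M) above the separated molecules at ωB97M-V/def2-TZVP//B3LYP-D3(BJ)/def2-SVP in the gas phase.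

Where does the step lead? The path shows a -31.7 kcal/mol reaction energy in electronic energy between the minima at the two ends of the path at B3LYP-D3(BJ)/def2-SVP in the gas phase. The same path has a -43.1 kcal/mol reaction energy in electronic energy between the minima at the two ends of the path at ωB97M-V/def2-TZVP//B3LYP-D3(BJ)/def2-SVP in the gas phase. The relaxed partners give a -51.1 kcal/mol reaction energy in electronic energy between the separate, relaxed molecules of the two sides at ωB97M-V/def2-TZVP//B3LYP-D3(BJ)/def2-SVP in the gas phase. The blind forecast of -45.0 kcal/mol for the reaction energy in electronic energy between the separate, relaxed molecules of the two sides at ωB97M-V/def2-TZVP//B3LYP-D3(BJ)/def2-SVP in the gas phase came out 6.1 kcal/mol too high.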